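`CC[C:1](C)=[C:4]=O.Fc1cc(F)cc([CH:6]=[O:9])c1`

Two bonds have to be made, C1-C6 and C4-O9, and two double bonds, C1-C4 and C6-O9, each drop to a single bond; you can read all four off the reaction as drawn: `CC[C:1](C)=[C:4]=O.Fc1cc(F)cc([CH:6]=[O:9])c1>>CC[C@@:1]1(C)[C:4](=O)[O:9][C@H:6]1c1cc(F)cc(F)c1`.

As drawn, from left to right, this step is a [2+2] cycloaddition of a ketene with a carbonyl compound to a beta-lactone.

What is the molecule on the left? It is the ketene `CC[C:1](C)=[C:4]=O`. C1 carries an ethyl group and a methyl group and has a double bond to C4. C4 has no hydrogen and holds a second double bond, to its terminal oxygen.

And its partner? It is the aldehyde `[O:9]=[CH:6]c1cc(F)cc(F)c1`. C6 bears one hydrogen and a benzene ring and has a double bond to O9. That benzene ring has two fluorine atoms, each meta to the ring carbon attached to C6.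

Which atom joins which? You pair them by the labels: C1 of the ketene bonds to C6 of the aldehyde, and C4 of the ketene bonds to O9 of the aldehyde. C1 and C4 are neighbours, and so are C6 and O9, so the two new bonds close a ring.

How many atoms does that ring hold? The product `CC[C@@:1]1(C)[C:4](=O)[O:9][C@H:6]1c1cc(F)cc(F)c1` has a four-membered ring of C1, C4, O9 and C6. In it C1 bears the ethyl group and the methyl group, C4 keeps its oxygen as a carbonyl oxygen, O9 is the ring oxygen, and C6 bears its hydrogen and the difluorophenyl group. C1 and C6 are both drawn as stereocentres.

Counted from the separated molecules; in this class two molecules meet at the saddle point; all at B3LYP-D3(BJ)/def2-SVP in the gas phase, the geometries and harmonic frequencies too.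

The energy that vibrations keep at absolute zero, the zero-point energy, differs between starting point and saddle point: that difference is added.

20.0 kcal/mol in electronic energy, 20.9 kcal/mol with zero-point energy: a correction of +0.9 kcal/mol.

380 reactions counted for the class: a median correction of +1.6 kcal/mol, four in five between +1.2 kcal/mol and +1.9 kcal/mol.

What to try on a further reaction of the class: add 1.6 kcal/mol, allow a margin of 0.4 kcal/mol; at least four cases in five stayed inside that.

This reaction's own sum, 21.6 kcal/mol, misses the computed 20.9 kcal/mol by 0.7 kcal/mol: outside the margin.

How often such an estimate holds was counted on some computed cases of the class; for further cases it may hold less often.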